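Look first at what you can read off the reacting atoms in this step: `COC[N:1]=[N+:9]=[N-:8].C1[CH:5]=[CH:2]1>>COC[N:1]1[N:9]=[N:8][C@@H:2]2C[C@H:5]12`. N1 of the azide `COC[N:1]=[N+:9]=[N-:8]` carries a methoxymethyl group. In cyclopropene, `[CH:2]1=[CH:5]C1`, C2 and C5 each bear one hydrogen, and both are bonded to a methylene carbon that closes the three-membered ring. The step drawn here, read from left to right, is a 1,3-dipolar cycloaddition of an azide to an alkene. What do you find on the other side? The product `COC[N:1]1[N:9]=[N:8][C@@H:2]2C[C@@H:5]21` holds a five-membered ring of N1, N9, N8, C2 and C5, with a double bond between N9 and N8. That ring shares C2 and C5 with the three-membered ring. Which bonds are new? N1-C5 forms, and N8-C2 forms. What becomes of the double bonds at the reacting ends? C5-C2 drops to a single bond, and N1-N9 drops to a single bond. And the formal charges? The azide is drawn with a positive charge on N9 and a negative charge on N8, and the product is drawn without charges.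

Both levels are run on one set of geometries, from B3LYP-D3(BJ)/def2-SVP; all energies are electronic energies in the gas phase; a reaction energy is the difference between the separate, relaxed molecules of the two sides. The reaction energy of this step is -55.8 kcal/mol at B3LYP-D3(BJ)/def2-SVP, -57.9 kcal/mol at ωB97M-V/def2-TZVP; the shift is -2.1 kcal/mol. Among the 636 steps counted for this class, the shift has its median at -2.8 kcal/mol; -3.9 kcal/mol to -1.6 kcal/mol holds eight of ten; among those counted, this step lies inside that span. Given a further step of the class, take 2.8 kcal/mol off its reaction energy at B3LYP-D3(BJ)/def2-SVP to estimate the one at ωB97M-V/def2-TZVP, with a margin of 1.2 kcal/mol, that span's farthest reach from its median; the margin tells how well the one level can stand in for the other in this class, not how accurate either is. On this step: -55.8 kcal/mol less 2.8 kcal/mol gives -58.6 kcal/mol, against -57.9 kcal/mol at ωB97M-V/def2-TZVP; 0.7 kcal/mol apart, inside the margin.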